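In the reaction `Cc1ccc(/[CH:3]=[CH:8]\[O:6][CH2:4][CH:1]=[CH2:7])cc1>>Cc1ccc([C@H:3]([CH2:7][CH:1]=[CH2:4])[CH:8]=[O:6])cc1`, C3 carries one hydrogen and a benzene ring with a methyl group para to C3, and a double bond joins C3 to C8. C8 carries one hydrogen and is bonded to the ether oxygen O6. O6 is also bonded to an allyl group: the methylene carbon C4, then C1, then the terminal methylene carbon C7, with a double bond between C1 and C7.

Which atoms are in reach of each other? Read along the chain, the atoms run C3, C8, O6, C4, C1, C7. A double bond stands at each end of this chain, and O6 and C4 stand between the two double bonds. C3 and C7 are the two ends, and these are the atoms joined in the product.

Which sigma bonds change? One bond forms and one breaks: C3-C7 forms, and O6-C4 breaks. The chain is thereby cut at its middle and joined at its ends.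

What becomes of the oxygen end? C8 and O6 end up as an aldehyde group, and this group is attached to C3 through C8.

What becomes of the allyl group? It still holds three carbons, C7, C1 and C4, but it is now attached through C7, and its double bond lies between C1 and C4. C4, the carbon that was bonded to oxygen, is the terminal methylene carbon of the product.

What is new at C3? It now bears four different groups: the aryl ring, a hydrogen, the aldehyde carbon C8 and the methylene carbon C7. C3 is therefore a stereocentre in the product.

What shape do the reacting atoms take between the two structures? At the saddle point, C3, C8, O6, C4, C1 and C7 form a ring of six atoms, a chair, with C3-C7 as the forming bond and O6-C4 as the breaking bond.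

No structure was relaxed in a solvent: each number there rests on single points at the gas-phase geometries and is set against the gas phase; energies are electronic, at B3LYP-D3(BJ)/def2-SVP, the barrier counted from the minimum at the reactant end of the path; 0.5 kcal/mol or less counts as about the same.

The calculation gives this step a barrier of 24.8 kcal/mol in the gas phase.

For acetonitrile, the conductor-like model lowers the barrier by 0.1 kcal/mol; SMD raises it by 0.4 kcal/mol: both count as about the same as in the gas phase.

For toluene, the conductor-like model leaves the barrier unchanged to the tenth of a kcal/mol; SMD raises it by 0.2 kcal/mol: both count as about the same as in the gas phase.

Acetonitrile and toluene leave the barrier about where the other does, 0.1 kcal/mol apart, both in the conductor-like model.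

The charges are IAO charges.

The labelled atoms are the six chain atoms C3, C8, O6, C4, C1 and C7 as drawn, where C3-C7 forms, O6-C4 breaks, C8-O6 rises to a double bond, C4-C1 rises to a double bond, C3-C8 drops to a single bond and C1-C7 drops to a single bond.

At the transition state the labelled atoms bear 0.20 e more charge, signs aside, than at the reactant end of the path.

Take 100 steps computed alike whose labelled atoms bear over 0.10 e more charge, signs aside, at the transition state: acetonitrile in the conductor-like model lowers the barrier in 71 of them, leaves it about the same in 20 and raises it in 9; this step is among the 20 with about the same barrier; in SMD acetonitrile leaves this step's barrier about the same.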